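In `CC(C)(C)O/[CH:8]=[CH:6]/[O:5][CH2:2][C:1]#[CH:4]>>CC(C)(C)O[C@H:8]([CH:4]=[C:1]=[CH2:2])[CH:6]=[O:5]`, where C8-C4 has to be made and O5-C2 has to be broken, what does each reacting atom bear at the end, and what barrier does the step carry?

The step drawn here, read from left to right, is a propargyl Claisen-type [3,3]-sigmatropic rearrangement to an allene.

The reactant is an open-chain ether with an oxygen on each carbon of one alkene. C8 and C6 are the alkene carbons, each with one hydrogen, and the two oxygens are drawn trans across C8-C6. C8 bears the tert-butoxy oxygen, and the tert-butoxy group stands outside the reacting atoms. C6 bears O5, and O5 carries the propargyl chain. In that chain, C2 is a methylene carbon with two hydrogens, C1 is the inner alkyne carbon, and C4 is the terminal alkyne carbon with one hydrogen. The six reacting atoms thus run as one chain, C8, C6, O5, C2, C1, C4, and O5-C2 is the middle bond of the five that link them. The two ends of the chain, C8 and C4, are the atoms that become joined. At the saddle point, these reacting atoms form a ring of six atoms.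

C8-C4 forms and O5-C2 breaks. Four bonds change their order in the same step: C6-O5 rises to a double bond, C8-C6 drops to a single bond, C2-C1 rises to a double bond, and C1-C4 drops from a triple to a double bond.

New in the product are an aldehyde at C6 and a terminal allene on C8. C8 now bears hydrogen, the tert-butoxy oxygen, C6 and C4, and it is drawn as a stereocentre of one configuration.

Both barriers count from the reactant at its lowest located minimum, at B3LYP-D3(BJ)/def2-SVP in the gas phase, with geometries and harmonic frequencies of that level; in this class one molecule passes through the saddle point. Added here is the change in zero-point energy, the energy that a molecule's vibrations keep even at absolute zero. 23.1 kcal/mol in electronic energy, 21.3 kcal/mol with zero-point energy: a correction of -1.8 kcal/mol. Four in five of 177 counted reactions of the class show a correction from -2.0 kcal/mol to -1.1 kcal/mol, median -1.8 kcal/mol. Taking 1.8 kcal/mol off the electronic barrier of each of these reactions gave the one with zero-point energy to within 0.7 kcal/mol in at least four cases in five: the margin to keep. Here: 23.1 kcal/mol less 1.8 kcal/mol leaves 21.3 kcal/mol, against 21.3 kcal/mol computed: 0.0 kcal/mol apart, inside the margin.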